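Take the step `[N-:5]=[N+:2]=[O:4].CC(C)(C)[C:6]1=[CH:3]CCC1>>CC(C)(C)[C@:6]12CCC[C@H:3]1[O:4][N:2]=[N:5]2` and start with the bonds. Two bonds have to form: O4-C3 and N5-C6. What else changes as drawn? C3-C6 drops to a single bond, and O4-N2 drops to a single bond as well.

Now read the partners. In `[N-:5]=[N+:2]=[O:4]` the chain runs N5, N2, O4, with a formal negative charge on N5 and a formal positive charge on N2. In `CC(C)(C)[C:6]1=[CH:3]CCC1` the double bond joins C3, which carries a hydrogen, to C6, which carries the tert-butyl group, and both atoms belong to a five-membered carbon ring. The two ends of the chain bond to the two ends of that double bond: O4 to C3, N5 to C6. The product `CC(C)(C)[C@:6]12CCC[C@H:3]1[O:4][N:2]=[N:5]2` keeps the carbon ring and adds a second five-membered ring, made of C3, O4, N2, N5 and C6, and its drawing carries no formal charges.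

The step drawn here, read from left to right, is a 1,3-dipolar cycloaddition of nitrous oxide to an alkene.

Now to our real subject: what is the barrier of this step? Is it one number? From where do you count it? And what happens to it when you keep the geometries and change the level?

You need terms before you can quote anything: unless something else is named, barriers are counted from the separated molecules and given in electronic energy, in the gas phase, at ωB97M-V/def2-TZVP//B3LYP-D3(BJ)/def2-SVP. On these terms the step has a barrier that comes to 27.0 kcal/mol above the separated molecules, in electronic energy at ωB97M-V/def2-TZVP//B3LYP-D3(BJ)/def2-SVP in the gas phase.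

Where else can the count start? Look at the reactant end of the path. The two partners sit there as a complex, a minimum of its own. Count from that minimum and you get a barrier that comes to 30.2 kcal/mol above the complex of the two partners, in electronic energy at ωB97M-V/def2-TZVP//B3LYP-D3(BJ)/def2-SVP in the gas phase.

How far apart do the two zeros lie? Counted from the complex of the two partners the barrier in electronic energy at B3LYP-D3(BJ)/def2-SVP in the gas phase is 4.9 kcal/mol higher than counted from the separated molecules. The depth of the complex is no sharp number here: in a double-zeta basis close partners borrow each other's basis functions, and that lowers both the complex and the transition state by a few kcal/mol against the separated molecules.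

Now leave the zero alone and turn to the level. What do other levels give on the same structures? On the geometries optimised at B3LYP-D3(BJ)/def2-SVP, the saddle point's and those of the minima on both sides, the barrier in electronic energy above the separated molecules in the gas phase comes to 21.3 kcal/mol at B3LYP-D3(BJ)/def2-SVP, 24.4 kcal/mol at M06-2X/6-31G(d), 25.5 kcal/mol at PBE0-D3(BJ)/def2-TZVP, 26.1 kcal/mol at ωB97X-D/def2-SVP and 27.0 kcal/mol at ωB97M-V/def2-TZVP.

How does each one compare with the level that made the geometries? Take them one at a time. To begin with, in electronic energy in the gas phase, the change from B3LYP-D3(BJ)/def2-SVP to M06-2X/6-31G(d)//B3LYP-D3(BJ)/def2-SVP raises the barrier, counted from the separated molecules, by 3.1 kcal/mol. Next, in electronic energy in the gas phase, the change from B3LYP-D3(BJ)/def2-SVP to PBE0-D3(BJ)/def2-TZVP//B3LYP-D3(BJ)/def2-SVP raises the barrier, counted from the separated molecules, by 4.2 kcal/mol. Then, in electronic energy in the gas phase, the change from B3LYP-D3(BJ)/def2-SVP to ωB97X-D/def2-SVP//B3LYP-D3(BJ)/def2-SVP raises the barrier, counted from the separated molecules, by 4.8 kcal/mol.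

And where does the step lead? The path has a reaction energy that comes to -7.8 kcal/mol between the minima at the two ends of the path, in electronic energy at B3LYP-D3(BJ)/def2-SVP in the gas phase. The calculation finds a reaction energy that comes to -14.2 kcal/mol between the minima at the two ends of the path, in electronic energy at ωB97M-V/def2-TZVP//B3LYP-D3(BJ)/def2-SVP in the gas phase.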